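What could the forecaster see, and what could it not? It could see the drawn structures, the bonds that change, the level and the medium; it could see no computed number of any kind. The reaction as drawn is `COC(=O)[C:6]1=[C:9](Cl)[C:1](=O)[C:5](=[O:7])[O:4]1>>COC(=O)[C:6]([C:9](Cl)=[C:1]=O)=[O:4].[C-:5]#[O+:7]`.

As drawn, from left to right, this step is a loss of carbon monoxide from a furan-2,3-dione to an alpha-oxoketene.

What can be read off the left side, atom by atom? The ring has five members: O4, C5, C1, C9 and C6. C5 carries O7 as its carbonyl oxygen, and C1 carries a carbonyl oxygen of its own. C9 bears the chlorine, C6 bears the ester group, and these two carbons share the double bond of the ring. Two bonds break, O4-C5 and C5-C1, and they are the two ring bonds of C5. C5 departs with O7 as carbon monoxide, so the ring opens into a chain. In that chain O4-C6 gains double-bond character, C1-C9 gains double-bond character, and C9-C6 drops to a single bond, while in the departing fragment C5-O7 rises to a triple bond.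

From the drawing alone, what should the step cost, and what should its transition state look like? The forecaster reasoned that the climb would come from disrupting the conjugated ring. It reasoned that stretching C5-C1 would let enolate character build on O4 through C6 and C9. The forecaster expected C5-C1 to be stretched beyond O4-C5 at the transition state. It thought that C5 would keep a partial bond to O4. The forecaster concluded that the transition state should be central, since one ring bond would be partly gone and the other nearly intact.

Each of these expectations needs a number. Before any distance can be trusted, the point it belongs to has to be a genuine saddle point. The structure located by the calculation has a single imaginary frequency of 225i cm-1. How many stages does the path have? Along the path the bonds change in one stage.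

Next, how long is each breaking bond? On the oxygen side of C5 the calculation has O4-C5 measuring 1.38 Å at the reactant end of the path. The saddle point has O4-C5 measuring 2.14 Å at the transition state. The forecast of 1.65 Å for O4-C5 is 0.49 Å shorter than the calculated value. On the carbon side of C5 the optimised structures have C5-C1 measuring 1.55 Å at the reactant end of the path. The saddle point has C5-C1 measuring 2.07 Å at the transition state. For this second distance, the forecast of 2.15 Å for C5-C1 is 0.08 Å longer than the calculated value and counts as a hit.

A distance does not yet say how much of a bond remains, and that has to be asked separately. For that question, charges are IAO charges and bond orders are Wiberg bond orders in the IAO basis, at B3LYP-D3(BJ)/def2-SVP. The two breaking bonds stand at a bond order of 0.20 for O4-C5 at the transition state and a bond order of 0.36 for C5-C1. O4-C5 has made 81% of its change in bond order, and C5-C1 has made 59% of its change in bond order. The two breaking bonds have made 70% of their change in bond order on average. As to the character of the saddle point, the blind forecast that the transition state would be central does not hold: this is a late transition state.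

Which of the two bonds has gone further? O4-C5 is further along than C5-C1 at the transition state. The forecast that C5-C1 would be stretched beyond O4-C5 does not hold. How evenly do the two changes run? The calculation assigns a synchronicity of 0.84 at the transition state. And what does the motion across the saddle point consist of? Of the stretching of the two breaking bonds in the imaginary mode, C5-C1 makes up 67%.

The bonds that stay also need checking. In the remaining chain the transition state carries a bond order of 1.63 for O4-C6 at the transition state, a bond order of 1.40 for C1-C9 and a bond order of 1.18 for C9-C6. The departing fragment has a bond order of 2.43 for C5-O7.

That leaves the energies, and their terms have to be fixed before any figure means anything. Here, what follows is free energy (harmonic, 1 M) at ωB97M-V/def2-TZVP on geometries from B3LYP-D3(BJ)/def2-SVP in the gas phase wherever nothing else is named, with each barrier counted from the reactant at its lowest located minimum. What is the balance of the whole step? It comes out as a -1.0 kcal/mol reaction energy in free energy (harmonic, 1 M) between the separate, relaxed molecules of the two sides at ωB97M-V/def2-TZVP//B3LYP-D3(BJ)/def2-SVP in the gas phase. And how high is the climb itself? The calculation arrives at a barrier of 25.2 kcal/mol in free energy (harmonic, 1 M) above the reactant at its lowest located minimum at ωB97M-V/def2-TZVP//B3LYP-D3(BJ)/def2-SVP in the gas phase. The blind forecast of 35.0 kcal/mol for the barrier in free energy (harmonic, 1 M) above the reactant at its lowest located minimum at ωB97M-V/def2-TZVP//B3LYP-D3(BJ)/def2-SVP in the gas phase lies 9.8 kcal/mol over the calculated value.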